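Which bonds have to be broken and made in `C[n:3]1[n:2][c:9](-c2ccc(C#N)cc2)[o:7][c:1]1=O>>C[N-:3][N+:2]#[C:9]c1ccc(C#N)cc1.O=[C:1]=[O:7]`, and how does the computed barrier of this step stand in its class?

As drawn, from left to right, this step is a loss of carbon dioxide from a 1,3,4-oxadiazol-2(3H)-one to a nitrile imine.

C9-O7 and N3-C1 are the two bonds that break, and no bond forms between atoms that start apart. The reactant holds a five-membered ring of two nitrogens, two carbons and one oxygen. In that ring N3 is joined to N2 and C1, N2 carries a double bond to C9, and O7 bridges C9 and C1. Outside the ring, N3 bears a methyl group, C9 bears a phenyl ring with a cyano group in the para position, and C1 bears a carbonyl oxygen. The two breaks divide the ring into a chain of three atoms, N3, N2 and C9, and a unit of two atoms, C1 and O7. C1 departs with O7 and the carbonyl oxygen as carbon dioxide, and in that molecule C1-O7 rises to a double bond. The other product is an open chain in which C9-N2 is drawn as a triple bond. There C9 has only N2 and the phenyl ring as partners, and N3 has only N2 and the methyl group. N3 carries a formal negative charge and N2 a formal positive charge, and the product as a whole is neutral.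

The structures are the gas-phase ones throughout, and a solvent model is laid on them in single-point calculations; all barriers rest on electronic energies from B3LYP-D3(BJ)/def2-SVP; as its zero a barrier has the reactant at its lowest located minimum. For this step the calculation gives a barrier of 55.7 kcal/mol in the gas phase and of 52.5 kcal/mol in a conductor-like polarizable continuum model of acetonitrile; the shift with the change of medium is -3.2 kcal/mol. Across the 111 steps counted in this class, the shifts centre on a median of -4.0 kcal/mol, with eight of ten inside -5.4 kcal/mol to -2.7 kcal/mol; this step, itself counted, lies within that span. If a further step of this class is in question, its barrier in the gas phase less 4.0 kcal/mol stands for the one in the conductor-like model of acetonitrile; the margin that goes with the estimate is 1.4 kcal/mol, the span's greatest distance from the median; the margin is on the shift alone, not on how true the continuum model is. Carried out on this step, the rule gives 55.7 kcal/mol less 4.0 kcal/mol, that is 51.7 kcal/mol; computed in the conductor-like model of acetonitrile, the barrier is 52.5 kcal/mol, and that leaves 0.8 kcal/mol, inside the margin; with nothing taken off the gap would be 3.2 kcal/mol.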